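In `O=[C:5]1[CH2:8][C@@:6](c2cccc(Cl)c2)(C(F)(F)F)[O:9]1>>O=[C:5]=[CH2:8].FC(F)(F)[C:6](c1cccc(Cl)c1)=[O:9]` the bonds C8-C6 and O9-C5 have to break, while C8-C5 and C6-O9 each rise to a double bond. The step drawn here, read from left to right, is a [2+2] cycloreversion of a beta-lactone to a ketene and a carbonyl compound. The reactant is a beta-lactone, with a four-membered ring of three carbons and one oxygen. C5 is the carbonyl carbon: it carries the exocyclic oxygen and is bonded to the methylene carbon C8 and to the ring oxygen O9. C8 carries two hydrogens and links C5 to C6. C6 is a quaternary stereocentre, bonded to C8 and O9 within the ring and bearing a meta-chlorophenyl group and a trifluoromethyl group outside it. O9 links C6 back to C5 and closes the ring. The two bonds that break, C8-C6 and O9-C5, share no atom, and the same is true of the two bonds that rise to double bonds, C8-C5 and C6-O9. Every ring atom therefore stands in one bond of each kind. The ring is gone in the products, which are two separate molecules. One is the ketene `[CH2:8]=[C:5]=O`, in which C5 bears the original carbonyl oxygen and C8 is a methylene end. The other is the ketone `[O:9]=[C:6](c1cccc(Cl)c1)C(F)(F)F`, in which O9 is the carbonyl oxygen on C6 and C6 still bears the meta-chlorophenyl and trifluoromethyl groups. C6 is no longer a stereocentre in this ketone. Counted from the reactant at its lowest located minimum: electronic energies, gas phase, geometries from B3LYP-D3(BJ)/def2-SVP throughout. The barrier of this step: 53.1 kcal/mol at B3LYP-D3(BJ)/def2-SVP; 50.4 kcal/mol at B3LYP-D3(BJ)/def2-TZVP; the move, -2.7 kcal/mol. Eight of ten of the 161 steps of its class computed alike show a move between -3.6 kcal/mol and -2.3 kcal/mol, with a median of -2.7 kcal/mol: this step lies inside that span. In eight of ten or more of these steps the class's median, added to the barrier at B3LYP-D3(BJ)/def2-SVP, gave the barrier at B3LYP-D3(BJ)/def2-TZVP to within 0.9 kcal/mol: on a next step of the class computed alike allow for that much. For this step too the sum came within the allowance: 50.4 kcal/mol, 0.0 kcal/mol from its barrier at B3LYP-D3(BJ)/def2-TZVP. On the same geometries the more reliable ωB97M-V/def2-TZVP gives this step a barrier of 58.2 kcal/mol.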